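What becomes of this ring with an amino group on it, and what barrier does the step carry?

Let us begin with the groups on the reacting atoms, as drawn: `O=C1[C:8](=O)[O:5][CH:2]1[NH2:1]>>O=C([C:8](=O)[NH2:1])[CH:2]=[O:5]`. The bonds that change in this step: a carbon-nitrogen bond forms, a carbon-nitrogen bond breaks, a carbon-oxygen bond breaks and a carbon-oxygen single bond becomes a double bond; the members of its class, steps that start from one molecule, drawn from two public data sets and recomputed here, share this pattern. Membership goes by the changing bonds and by which of them share an atom, not by what else the molecule bears; the largest member has 10 non-hydrogen atoms.

Take the reactant. It is a four-membered ring of C2, O5, C8 and one further carbon, and that further carbon bears a ketone oxygen. C2 carries the amino group through N1, along with one hydrogen, and it is joined to the ketone carbon. O5 is the ring oxygen, bonded to both C2 and C8. C8 bears its own doubly bonded oxygen, and with O5 it forms the ester group of the ring; C8 is also joined to the ketone carbon.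

Now the changes. C8-O5 breaks, which opens the ring. C2-N1 breaks as well, and a new bond C8-N1 forms, between the nitrogen and the carbon of the ester group. C2-O5 rises to a double bond. At the saddle point the reacting atoms N1, C2, O5 and C8 form a ring of four atoms. The product is an open chain: C8 now bears N1 and its oxygen as an amide group, C2 bears O5 and its hydrogen as an aldehyde group, and the ketone carbon stands between them.

Geometries from B3LYP-D3(BJ)/def2-SVP; on them electronic energies in the gas phase, barriers from the minimum at the reactant end of the path. -1.6 kcal/mol: by so much this step's barrier moves from M06-2X/def2-TZVP, 50.3 kcal/mol, to ωB97M-V/def2-TZVP, 48.7 kcal/mol. In its class, 128 steps computed alike, the same change comes to -2.5 kcal/mol in the median and to between -3.8 kcal/mol and -1.5 kcal/mol in eight of ten: this step lies inside that span. What carries over to a next step computed alike is the barrier at M06-2X/def2-TZVP plus the class's median, with an allowance of 1.3 kcal/mol, as an estimate of the barrier at ωB97M-V/def2-TZVP: of the steps counted, eight of ten or more bear that out. This step's own barriers, 50.3 kcal/mol at M06-2X/def2-TZVP and 48.7 kcal/mol at ωB97M-V/def2-TZVP, differ by 1.6 kcal/mol; with the median added the sum reads 47.8 kcal/mol and misses by 0.9 kcal/mol: within the allowance. This step is one of the 128 steps counted.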